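I start at the reactant end of the path, with every bond still as drawn. Here is the step: `C/[C:5]([CH3:6])=[S+:2]/[C-:7]1CCCC1>>C[C:5](=[CH2:6])[S:2][CH:7]1CCCC1`. I take the left side and commit to a reading. S2 carries the formal plus charge. C7 carries the formal minus charge and is bonded to S2. C5 is drawn double to S2 and holds two carbons of its own. One of them is C6, a methyl group, and H6 is one of its hydrogens. The other is a plain methyl group with no label. C7 belongs to a ring. The ring has five carbons and is drawn alike on both sides.

Now the right side. The formal charges are gone. S2 is neutral and holds two single bonds. C7 now bears the former H6. C6 is a methylene end, joined double to C5.

I can name the drawn changes. H6-C6 breaks. H6-C7 forms. C6-C5 rises to a double bond. One hydrogen moves from C6 to C7, and C5 and S2 stand between those two carbons. As drawn, from left to right, this step is a 1,4-shift of a hydrogen in a thiocarbonyl ylide, from an alkyl group on one ylide carbon to the other ylide carbon, giving a vinyl sulfide. This is one of two possible 1,4-hydrogen shifts of this thiocarbonyl ylide, and the other was not computed.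

I fix my terms now. Energies are given in electronic energy at B3LYP-D3(BJ)/def2-SVP in the gas phase, unless something else is named, and a barrier is counted from the minimum at the reactant end of the path. Also, by bond order is meant the Wiberg bond order in the IAO basis, by charge the IAO charge.

The atom to watch is H6. Its two partners are C6 and C7. At 22% of the stretch of the path in which the bonds change the electronic energy at B3LYP-D3(BJ)/def2-SVP in the gas phase is 9.3 kcal/mol above the minimum at the reactant end of the path, with H6-C7 at 2.11 Å (bond order 0.08), H6-C6 at 1.13 Å (0.87).

I move on to the saddle point. Where does the transition state lie? The transition state lies at 55% of the stretch of the path in which the bonds change. How high is it? In the calculation the step carries a barrier of 14.4 kcal/mol in electronic energy above the minimum at the reactant end of the path at B3LYP-D3(BJ)/def2-SVP in the gas phase. Beside it stands a barrier of 15.4 kcal/mol in electronic energy above the minimum at the reactant end of the path at ωB97M-V/def2-TZVP//B3LYP-D3(BJ)/def2-SVP in the gas phase.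

Now I take the two bonds to H6 as a pair. Do H6-C6 and H6-C7 change one after the other, or together? Along the path H6-C6 and H6-C7 change together. How do the two stand at the transition state? H6-C6 and H6-C7 are about equally far along at the transition state. And how much of their change in bond order is done there? The two forming and breaking bonds have made 36% of their change in bond order at the transition state, on average: by that measure (under 40% early, over 60% late) it is early; where it lies on the way, in per cent of the stretch, is another measure.

I stay with H6 and go on past the transition state. At 95% of the stretch of the path in which the bonds change the electronic energy at B3LYP-D3(BJ)/def2-SVP in the gas phase is 17.1 kcal/mol below the minimum at the reactant end of the path, with H6-C7 at 1.10 Å (bond order 0.88), H6-C6 at 1.95 Å (0.06). The point at 95% of that stretch is not the path's end: its energy stands 20.9 kcal/mol above the minimum at the product end of the path. The calculation gives a reaction energy of -38.0 kcal/mol in electronic energy between the minima at the two ends of the path at B3LYP-D3(BJ)/def2-SVP in the gas phase.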